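Two new bonds have to form in `C[CH:7]=[N+:1]=[N-:6].c1ccc([C:5]#[CH:2])nc1>>C[C@H:7]1[N:1]=[N:6][C:5](c2ccccn2)=[CH:2]1`: C7-C2 and N6-C5. The first joins the carbon that carries the methyl group to the terminal carbon of the alkyne. The second joins the terminal nitrogen to the alkyne carbon that carries the pyridine ring. Nothing is broken outright. C7-N1 drops to a single bond. C2-C5, drawn triple in `[CH:2]#[C:5]c1ccccn1`, is drawn double in `C[C@@H:7]1[CH:2]=[C:5](c2ccccn2)[N:6]=[N:1]1`. N1 and N6 stay bonded to each other, and in `C[C@@H:7]1[CH:2]=[C:5](c2ccccn2)[N:6]=[N:1]1` the atoms C7, N1, N6, C5 and C2 make up a ring of five atoms. As drawn, from left to right, this step is a 1,3-dipolar cycloaddition of a diazo compound to an alkyne.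

Where was the saddle point of this step found? It was optimised at B3LYP-D3(BJ)/def2-SVP, as were the minima on both sides. At that saddle point the reacting atoms form a ring of five atoms. Every other level here is a single point on those geometries.

What does going to each of the other levels do to the barrier? Unless the sentence names something else, read every energy as electronic energy at B3LYP-D3(BJ)/def2-SVP in the gas phase and every barrier as measured from the separated molecules. The basis set changes as the opening move, and the functional stays. In the calculation, from B3LYP-D3(BJ)/def2-SVP to B3LYP-D3(BJ)/def2-TZVP//B3LYP-D3(BJ)/def2-SVP the barrier, counted from the separated molecules, rises by 1.7 kcal/mol; both barriers are in electronic energy in the gas phase. Next comes another functional, with another basis set. On the computed structures, from B3LYP-D3(BJ)/def2-SVP to M06-2X/6-311+G(d,p)//B3LYP-D3(BJ)/def2-SVP the barrier, counted from the separated molecules, rises by 3.1 kcal/mol; both barriers are in electronic energy in the gas phase. This second functional then takes the basis set of the opening move. Again on those structures, from B3LYP-D3(BJ)/def2-SVP to M06-2X/def2-TZVP//B3LYP-D3(BJ)/def2-SVP the barrier, counted from the separated molecules, rises by 4.8 kcal/mol; both barriers are in electronic energy in the gas phase. A third functional comes in on that same basis set. For this saddle point, from B3LYP-D3(BJ)/def2-SVP to PBE0-D3(BJ)/def2-TZVP//B3LYP-D3(BJ)/def2-SVP the barrier, counted from the separated molecules, moves by 0.4 kcal/mol: the two values count as about the same; both barriers are in electronic energy in the gas phase.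

How high, then, does the barrier stand at each level? In the calculation, one set of structures, the saddle point and the minima on both sides as optimised at B3LYP-D3(BJ)/def2-SVP, gives a barrier in electronic energy above the separated molecules in the gas phase of 9.0 kcal/mol at B3LYP-D3(BJ)/def2-SVP, 10.7 kcal/mol at B3LYP-D3(BJ)/def2-TZVP, 12.1 kcal/mol at M06-2X/6-311+G(d,p), 13.8 kcal/mol at M06-2X/def2-TZVP and 9.4 kcal/mol at PBE0-D3(BJ)/def2-TZVP.

What reaction energy belongs to each level, with the ring of `C[C@@H]1C=C(c2ccccn2)N=N1` set against the two separate molecules? The calculation puts the step at a -61.0 kcal/mol reaction energy at B3LYP-D3(BJ)/def2-SVP in the gas phase, in electronic energy, between the separate, relaxed molecules of the two sides. In the same order of levels, the next value is a -55.5 kcal/mol reaction energy at B3LYP-D3(BJ)/def2-TZVP//B3LYP-D3(BJ)/def2-SVP in the gas phase, in electronic energy, between the separate, relaxed molecules of the two sides. Then comes a -61.1 kcal/mol reaction energy at M06-2X/6-311+G(d,p)//B3LYP-D3(BJ)/def2-SVP in the gas phase, in electronic energy, between the separate, relaxed molecules of the two sides. After it stands a -58.6 kcal/mol reaction energy at M06-2X/def2-TZVP//B3LYP-D3(BJ)/def2-SVP in the gas phase, in electronic energy, between the separate, relaxed molecules of the two sides. The last of the five is a -66.1 kcal/mol reaction energy at PBE0-D3(BJ)/def2-TZVP//B3LYP-D3(BJ)/def2-SVP in the gas phase, in electronic energy, between the separate, relaxed molecules of the two sides.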